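I start with the drawing, `O=[C:7]1[CH2:8][C@H:2](c2ncco2)[O:6]1`. It is a cyclic ester with a four-membered ring. C2 carries one hydrogen and the oxazolyl ring, attached through the ring carbon between nitrogen and oxygen. C8 is a plain methylene next to C2. C7 is the carbonyl carbon and keeps its carbonyl oxygen. O6 is the ring oxygen, and it links C7 to C2. I commit to that reading.

The products are `O=[C:7]=[O:6]` and `[CH2:8]=[CH:2]c1ncco1`. C7 and O6 leave as carbon dioxide. C2 and C8 stay on the oxazolyl ring as a vinyl group. Two ring bonds must go. C2-O6 breaks and C8-C7 breaks. C8-C2 rises to a double bond, and O6-C7 rises to a double bond.

What should happen along the way? I take the forecaster's line here. The forecaster reasoned that the oxazolyl ring would spread positive charge developing on C2. It reasoned that the departing ring oxygen would become part of a carboxylate-like unit able to carry negative charge. The forecaster argued that stretching C2-O6 first would build a charge separation that both ends tolerate. It reasoned that stretching C8-C7 first would put charge on an unstabilised methylene. The forecaster concluded that C2-O6 should change before C8-C7, and that C8-C7 should break on the descent toward the products. The forecaster judged that the help from the oxazolyl ring would be only moderate, and that no intermediate should appear. It expected a single stage with one transition state, placed centrally. The forecaster thought that separating charge while a carbon-oxygen bond breaks would still cost a good deal of energy, and that the oxazolyl ring would lower that cost.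

Now I walk the path from the reactant end. I fix the terms first: unless something else is named, an energy here is an electronic energy at B3LYP-D3(BJ)/def2-SVP in the gas phase, and a barrier is counted from the minimum at the reactant end of the path. For the ring bonds, bond orders are Wiberg bond orders in the IAO basis.

I look at the two ring bonds near the start of the stretch. 5% into the stretch of the path in which the bonds change, the electronic energy at B3LYP-D3(BJ)/def2-SVP in the gas phase stands at 8.9 kcal/mol above the minimum at the reactant end of the path; C8-C7 is 1.52 Å long (bond order 0.93), C2-O6 is 1.70 Å long (0.77).

Next I want the top of the climb. Where does the transition state lie? The transition state lies at 56% of the stretch of the path in which the bonds change. And how high is it? The calculation gives a 32.4 kcal/mol barrier in electronic energy above the minimum at the reactant end of the path at B3LYP-D3(BJ)/def2-SVP in the gas phase. Beside it I set a 41.4 kcal/mol barrier in electronic energy above the minimum at the reactant end of the path at ωB97M-V/def2-TZVP//B3LYP-D3(BJ)/def2-SVP in the gas phase. On the height, the blind forecast of 38.0 kcal/mol for the barrier in electronic energy above the minimum at the reactant end of the path at B3LYP-D3(BJ)/def2-SVP in the gas phase lies 5.6 kcal/mol over the calculated value. Regarding its place, the blind forecast that the transition state would be central holds: judged by how far the bond changes have come, the transition state is central.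

Now I turn to the two ring bonds. Do they change together or one after the other? The forecast that C2-O6 would change before C8-C7 along the path holds: along the path C8-C7 lags behind C2-O6. I want the two marks on the path. C2-O6 reaches half of its change at 38% of the stretch of the path in which the bonds change, and C8-C7 reaches half of its change at 63% of that stretch.

Is there a pause anywhere on the way? The blind forecast that the path would run in one stage holds: along the path the bonds change in one stage.

Last I check the same two ring bonds at the product end of the stretch. 100% into the stretch of the path in which the bonds change, the electronic energy at B3LYP-D3(BJ)/def2-SVP in the gas phase stands at 3.2 kcal/mol above the minimum at the reactant end of the path; C8-C7 is 2.25 Å long (bond order 0.08), C2-O6 is 2.45 Å long (0.01).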